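Question: how does `CCCC#N` break up into `C=C` and `C=C=N` in one step, what does the transition state look like, and how did a forecast made from the structures alone compare with the calculation?

The forecaster thought of a cyclic hydrogen shift on seeing the structures. It pictured the hydrogen on the chain's end carbon crossing to the nitrogen of the cyano group while the chain opens. The labelled reaction is `[CH3:8][CH2:4][CH2:5][C:2]#[N:1]>>[CH2:8]=[CH2:4].[NH:1]=[C:2]=[CH2:5]`. Read off the drawing, N1-H8 forms, C8-H8 breaks and C4-C5 breaks. The six reacting atoms N1, C2, C5, C4, C8 and H8 close a ring at the transition state.

The forecaster reasoned that several features should make the step demanding. It argued that the hydrogen would have to leave an unactivated primary carbon. It held that the nitrogen of a linear cyano group should be a poor base that would need to bend. The carbon-carbon bond to be cut was mistakenly thought to be an ordinary saturated one with nothing to weaken it, though the cyano group on C5 does weaken it somewhat. The forecaster judged that the two fragments should lie above the nitrile in energy, and it expected the barrier to exceed that of the same kind of fragmentation in simple alkenes. From the same energy argument the forecaster concluded that the saddle point would be pushed toward the product side. It therefore expected both breaking bonds to be strongly stretched there. The forecaster assumed that cleavage of the carbon-carbon bond would trail the hydrogen transfer only slightly, and it guessed that bond's length on that basis. The bond from carbon to the moving hydrogen should, in the forecaster's view, also be substantially elongated.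

Now the calculation. Its geometry at the start has a C8-H8 distance of 1.10 Å at the reactant end of the path and a C4-C5 distance of 1.54 Å. The saddle point shows N1-H8 at 1.23 Å and C8-H8 at 1.48 Å and C4-C5 at 2.34 Å at the transition state. The calculation finds a single imaginary frequency of 1000i cm-1 there, and in that motion C8-H8 makes up 57% of the stretching of the three forming and breaking bonds in the imaginary mode, while C4-C5 makes up 2% of the stretching of the three forming and breaking bonds in the imaginary mode.

How far have the bonds changed? For what comes next, bond orders are Wiberg bond orders in the IAO basis and charges are IAO charges. According to the calculation, N1-H8 has covered 60% of the way to its product bond order at the transition state. For the two breaking bonds, the bond order of C8-H8 at the transition state, 0.35, and that of C4-C5, 0.35, are about the same. Over all three, the three forming and breaking bonds have made 63% of their change in bond order on average at the transition state, and the calculation gives a synchronicity of 0.97 at the transition state. As for the course of the reaction, the path has a single stage. The moving hydrogen is described in the calculation as H8 with a charge of 0.14 e at the reactant end of the path and as H8 with a charge of 0.22 e at the transition state.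

The question of height remains. A convention comes before the values: energies are given in electronic energy at B3LYP-D3(BJ)/def2-SVP in the gas phase, unless something else is named, and a barrier is counted from the minimum at the reactant end of the path. The calculation gives a 66.0 kcal/mol barrier in electronic energy above the minimum at the reactant end of the path at B3LYP-D3(BJ)/def2-SVP in the gas phase. For the whole step it gives a reaction energy of 48.4 kcal/mol in electronic energy between the minima at the two ends of the path at B3LYP-D3(BJ)/def2-SVP in the gas phase.

The guesses can now be taken one by one. On the height of the climb, the blind forecast of 72.0 kcal/mol for the barrier in electronic energy above the minimum at the reactant end of the path at B3LYP-D3(BJ)/def2-SVP in the gas phase came out 6.0 kcal/mol too high. On the place of the saddle point along the path, the blind forecast that the transition state would be late holds: the saddle point is late. On the bond that gives up the hydrogen, the blind forecast of 1.40 Å for C8-H8 at the transition state came out 0.08 Å too short, which counts as a hit. On the breaking bond of the chain, the forecast of 2.15 Å for C4-C5 came out 0.19 Å too short.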